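`COC(=O)CC[C:6](=[O:2])[CH2:7][SiH3:4]>>COC(=O)CC[C:6]([O:2][SiH3:4])=[CH2:7]`

`C1COC(C[C:6](=[O:2])[CH2:7][SiH3:4])O1>>C1COC(C[C:6]([O:2][SiH3:4])=[CH2:7])O1`

Read from left to right, both reactions drawn here are of one class: each is a 1,3-shift of a silyl group from carbon to oxygen.

Both reactions start from the same working end: a ketone with its carbonyl carbon C6 double-bonded to O2, and next to C6 a methylene, C7, that carries the silyl group through Si4. C6 also bears a plain methylene with no label. In the (methoxycarbonyl)methyl member and the 1,3-dioxolan-2-yl member alike, Si4-O2 forms and Si4-C7 breaks. C7-C6 rises to a double bond and C6-O2 drops to a single bond.

The one group that changes hangs on the unlabelled methylene. In the (methoxycarbonyl)methyl member it is a methylene joined to a methyl ester. In the 1,3-dioxolan-2-yl member it is a five-membered ring of three carbons and two oxygens, an acetal, attached through the carbon between the two oxygens. Counting out from C6, the unlabelled methylene is next to it and the changed group starts one atom beyond that. Neither the ester nor the ring has a bond on the lists of change.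

Each product is a silyl enol ether with a terminal methylene at C7. The ester stays in the one product, the ring in the other.

Either member's barrier starts from the reactant at its lowest located minimum; two barriers that lie 1.0 kcal/mol or less apart count as too close to call; both kinds of energy are asked on one set of geometries, optimised at B3LYP-D3(BJ)/def2-SVP, with the harmonic frequencies from there; the level and the medium stay the same throughout: B3LYP-D3(BJ)/def2-SVP, in the gas phase; 298.15 K and 1 atm, ideal gas, are the conditions of the free energies.

The barriers in electronic energy are 32.2 kcal/mol for the (methoxycarbonyl)methyl member and 33.7 kcal/mol for the 1,3-dioxolan-2-yl member; between the two lies a gap of 1.5 kcal/mol, the (methoxycarbonyl)methyl member being the lower.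

For the (methoxycarbonyl)methyl member the barrier in free energy is 32.6 kcal/mol, for the 1,3-dioxolan-2-yl member it is 31.8 kcal/mol; with 0.8 kcal/mol between the two, the barriers are too close to call.

The (methoxycarbonyl)methyl member's barrier moves by +0.4 kcal/mol from electronic energy to free energy, the 1,3-dioxolan-2-yl member's by -1.9 kcal/mol: the gap (the 1,3-dioxolan-2-yl member's barrier less the (methoxycarbonyl)methyl member's) goes from +1.5 kcal/mol to -0.8 kcal/mol and so moves by 2.3 kcal/mol.

With 196 pairs of 185 reactions of this class counted, a gap moves by 0.5 kcal/mol in the median where a barrier moves by 0.4 kcal/mol (sizes alone), and by 0.9 kcal/mol or less in eight pairs of ten; the order that is called in electronic energy, in 127 pairs, stands in free energy in 105, is turned round in none and is too close to call in 22; this pair is among those counted.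

As for a further pair of this class, take the gap in electronic energy as the estimate of the gap in free energy, usually to within 0.9 kcal/mol; the barriers themselves move no further in this class: 0.4 kcal/mol in the median against 0.5 kcal/mol; the 0.9 kcal/mol comes from the spread of the gaps' moves and holds nothing of the error of the harmonic treatment.

This pair's gap moves by 2.3 kcal/mol, beyond the 0.9 kcal/mol that eight of ten keep; the order of the two is called in electronic energy and too close to call in free energy.

How often such an estimate holds was counted on some computed cases of the class; for further cases it may hold less often.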